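In the nitrile oxide `CC(C)[C:4]#[N+:9][O-:6]` the carbon C4 bears an isopropyl group and is joined through N9 to the terminal oxygen O6. In the alkene `[CH2:2]=[C:1](C)Cl` the carbon C1 bears a methyl group and a chlorine atom, and C2 is an unsubstituted methylene end. The product `CC(C)[C:4]1=[N:9][O:6][CH2:2][C@:1]1(C)Cl` is a ring of five atoms in which C4-C1 forms and O6-C2 forms, so C1 becomes a carbon with four non-hydrogen neighbours.

The forecaster pictured both new bonds closing in a single event without an intermediate. It reasoned that the isopropyl group on C4 would have to approach a carbon already occupied by methyl and chlorine. The forecaster argued that the contact of the chlorine lone pairs with the double bond would be given up on the way, so the climb should exceed that of a plain terminal alkene. For the reaction energy, the forecaster reasoned that two pi components would be traded for two sigma bonds in an unstressed ring, so the step should release much energy. It thought that the two geminal groups on C1 would take back a small part of that gain.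

A convention comes before any energy: unless something else is named, an energy here is an electronic energy at ωB97M-V/def2-TZVP on geometries from B3LYP-D3(BJ)/def2-SVP in the gas phase, and a barrier is counted from the separated molecules. For the saddle point, where the reacting atoms form a ring of five atoms, the calculation finds a barrier of 17.0 kcal/mol in electronic energy above the separated molecules at ωB97M-V/def2-TZVP//B3LYP-D3(BJ)/def2-SVP in the gas phase. On the height of the climb, the blind forecast of 14.5 kcal/mol for the barrier in electronic energy above the separated molecules at ωB97M-V/def2-TZVP//B3LYP-D3(BJ)/def2-SVP in the gas phase lies 2.5 kcal/mol under the calculated value. The blind forecast of -46.0 kcal/mol for the reaction energy in electronic energy between the separate, relaxed molecules of the two sides at ωB97M-V/def2-TZVP//B3LYP-D3(BJ)/def2-SVP in the gas phase lies 0.2 kcal/mol over the calculated value and counts as a hit.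

The same saddle point carries other numbers once the kind of energy is changed. Zero-point energy is the vibrational energy that a molecule keeps even in its lowest vibrational state. For this correction, going from electronic energy to electronic energy with zero-point energy at B3LYP-D3(BJ)/def2-SVP in the gas phase moves the barrier, counted from the separated molecules, by 0.8 kcal/mol, which counts as about the same. One kind further, going from electronic energy to enthalpy at B3LYP-D3(BJ)/def2-SVP in the gas phase moves the barrier, counted from the separated molecules, by 0.3 kcal/mol, which counts as about the same. The free energy is a different matter: going from electronic energy to free energy (harmonic, 1 atm) at B3LYP-D3(BJ)/def2-SVP in the gas phase raises the barrier, counted from the separated molecules, by 13.9 kcal/mol. With the low modes treated after Grimme, the result is a barrier of 31.3 kcal/mol in free energy (low modes after Grimme, 1 atm) above the separated molecules at ωB97M-V/def2-TZVP//B3LYP-D3(BJ)/def2-SVP in the gas phase. At the other standard state the same treatment yields a barrier of 29.4 kcal/mol in free energy (low modes after Grimme, 1 M) above the separated molecules at ωB97M-V/def2-TZVP//B3LYP-D3(BJ)/def2-SVP in the gas phase.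

The remaining choice is the starting point of the count. With the second starting point, the optimised structures yield a barrier of 22.8 kcal/mol in electronic energy above the complex of the two partners at ωB97M-V/def2-TZVP//B3LYP-D3(BJ)/def2-SVP in the gas phase. In free energy the corresponding number is a barrier of 24.5 kcal/mol in free energy (low modes after Grimme, 1 atm) above the complex of the two partners at ωB97M-V/def2-TZVP//B3LYP-D3(BJ)/def2-SVP in the gas phase. At the level of the geometries, counted from the complex of the two partners the barrier in electronic energy at B3LYP-D3(BJ)/def2-SVP in the gas phase is 8.1 kcal/mol higher than counted from the separated molecules. The depth of the complex is no sharp number here: in a double-zeta basis close partners borrow each other's basis functions, and that lowers both the complex and the transition state by a few kcal/mol against the separated molecules.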